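`C[C:4]#[N+][CH-:8]/[CH:1]=[C:3](/c1ccc([N+](=O)[O-])cc1)[CH3:9]`

On the board we need one bond made, H9-C4, and one bond broken, H9-C9, and the whole change is `C[C:4]#[N+][CH-:8]/[CH:1]=[C:3](/c1ccc([N+](=O)[O-])cc1)[CH3:9]>>C/[CH:4]=N/[CH:8]=[CH:1]\[C:3](c1ccc([N+](=O)[O-])cc1)=[CH2:9]`. As drawn, from left to right, this step is a [1,6] shift of hydrogen from a methyl group, cis to the dipole on the far carbon of the vinyl group, to the nitrile carbon of a C-vinyl nitrile ylide, giving a 2-azatriene.

Let us read the left side slowly. C9 is a methyl carbon on C3, and H9 is one of its three hydrogens. C3 also bears a benzene ring with a nitro group opposite the point of attachment, and C3 is double-bonded to C1. C1 is joined by a single bond to C8, which bears a formal negative charge. C8 is joined to a nitrogen with a formal positive charge, and that nitrogen has a triple bond to C4, which carries a methyl group of its own. Six atoms lie on the chain from C9 to C4, counting both.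

Now the right side. C4 holds the former H9, and its triple bond to nitrogen is now a double bond. C9 is a methylene end. C9-C3 rises to a double bond, C1-C8 rises to a double bond, and C3-C1 drops to a single bond. The formal charges on C8 and the nitrogen are gone.

Two conventions for what comes next. Throughout, unless something else is named, an energy here is an electronic energy at B3LYP-D3(BJ)/def2-SVP in the gas phase and a barrier is counted from the minimum at the reactant end of the path. Likewise, by bond order is meant the Wiberg bond order in the IAO basis.

We look at H9 and its two carbons, C9 and C4. 2% of the way along the stretch of the path in which the bonds change, the electronic energy at B3LYP-D3(BJ)/def2-SVP in the gas phase lies 4.9 kcal/mol above the minimum at the reactant end of the path; H9-C4 measures 2.13 Å (bond order 0.05), H9-C9 measures 1.11 Å (0.90).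

Where does the transition state lie? 62% of the stretch of the path in which the bonds change lies before the transition state.

How high does the path go there? The calculation gives a barrier of 10.9 kcal/mol at B3LYP-D3(BJ)/def2-SVP in the gas phase, in electronic energy, above the minimum at the reactant end of the path. Beside it stands a barrier of 11.8 kcal/mol at ωB97M-V/def2-TZVP//B3LYP-D3(BJ)/def2-SVP in the gas phase, in electronic energy, above the minimum at the reactant end of the path.

How far have the bond changes come at that point? Judged by how far the bond changes have come at the transition state, 42% on average (under 40% early, over 60% late), the transition state is central; the per cent of the stretch says where it lies on the way, which is another measure. The path has a single stage.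

We turn to H9 again, with C4 and C9 in view. 74% of the way along the stretch of the path in which the bonds change, the electronic energy at B3LYP-D3(BJ)/def2-SVP in the gas phase lies 5.2 kcal/mol above the minimum at the reactant end of the path; H9-C4 measures 1.18 Å (bond order 0.71), H9-C9 measures 1.58 Å (0.21).

The point at 74% of that stretch is not the path's end: its energy stands 21.0 kcal/mol above the minimum at the product end of the path. The whole step comes out with a -15.8 kcal/mol reaction energy at B3LYP-D3(BJ)/def2-SVP in the gas phase, in electronic energy, between the minima at the two ends of the path. This step's reaction energy is better taken from ωB97M-V/def2-TZVP, which on the same geometries gives -24.5 kcal/mol.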